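I read the groups around the reacting atoms in `O=S(C)(c1ccc(cc1)-c1csc(N/N=C/c2[c:7]c(OC[CH:5]=[CH2:4])c(OC)cc2)n1)=O>>c1c(/C=N/Nc2nc(-c3ccc(S(=O)(C)=O)cc3)cs2)[c:7]2c(OC[CH:5][CH2:4]2)c(c1)OC`. C7 is a ring carbon that bears no hydrogen and no substituent. One neighbour of C7 carries the allyloxy oxygen. The other neighbour carries the hydrazone chain. C5 and C4 are the two alkene carbons of the allyl group, and C4 is the terminal methylene. I commit to the bond changes. C4-C7 forms. C4-C5 drops to a single bond.

As drawn, the step is a closure of a six-membered ring by an aryl radical onto an allyl group.

Now I turn to what the forecaster expected from these structures. The forecaster reasoned that an aryl radical would be very reactive. It reasoned that forming a strong carbon-carbon bond should release much energy, so the transition state should be early. The forecaster thought the intrinsic barrier should be small. It expected the short tether to add a cost for twisting the allyl chain toward C7. The forecaster pictured a long forming bond, and it expected the ring constraint to keep that bond near typical distances for aryl radical addition.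

Now the geometry. At the saddle point I find a C4-C7 length of 2.32 Å in the transition structure and a C4-C5 distance of 1.35 Å at the transition state. For the forming bond, the forecast of 2.29 Å for C4-C7 was 0.03 Å too short. The reactant shows C4-C5 of length 1.32 Å at the path's reactant end. In the product I find C4-C7 at 1.52 Å at the path's product end and a C4-C5 distance of 1.48 Å at the path's end.

Next I need the height of the step.

The measure is gas-phase electronic energy, from the reactant-side minimum. Behind both energies and geometries stands a neural network potential, OrbMol v2.

I commit to the number: this step has a barrier that comes to 6.7 kcal/mol. The blind guess of 7.5 kcal/mol for the barrier lay 0.8 kcal/mol too high. The path began from a single initial conformer.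

One question remains: where do the two sides stand? The computation yields a -38.7 kcal/mol reaction energy between the minima at either end. The potential was fitted to ωB97M-V with def2-TZVPD.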